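`COC(=O)C[N+:7](=[CH2:5])[O-:6].FC(F)(F)C[C:1]#[CH:9]>>COC(=O)C[N:7]1[CH2:5][C:1](CC(F)(F)F)=[CH:9][O:6]1`

`CC[N+:7](=[CH2:5])[O-:6].FC(F)(F)C[C:1]#[CH:9]>>CC[N:7]1[CH2:5][C:1](CC(F)(F)F)=[CH:9][O:6]1`

The two reactions shown share their class: either one, taken from left to right as drawn, is a 1,3-dipolar cycloaddition of a nitrone to an alkyne.

The single change between the two structures lies on N7: the (methoxycarbonyl)methyl member has a (methoxycarbonyl)methyl group there, the ethyl member an ethyl group. On the left-hand side of each reaction stand two separate molecules. One is the nitrone, in which a double bond joins N7 to the methylene carbon C5 and O6 is bonded to N7; N7 bears a formal positive charge and O6 a formal negative charge. The other is the alkyne, the same molecule in both members, with a triple bond between C1 and C9; C9 bears a hydrogen, and C1 a methylene group that ends in a trifluoromethyl group. On the right-hand side of each stands one molecule with a five-membered ring, running N7, C5, C1, C9, O6 and back to N7, and with no formal charges. Two bonds are new there: C5-C1 and O6-C9. C5-N7 drops to a single bond. C1-C9, drawn triple on the left, is drawn double on the right. No drawn bond is gone altogether. The varied group stands directly on N7 on both sides: on the left on the nitrogen of the nitrone, on the right on the ring nitrogen, where C5 and O6 are the ring neighbours of N7. In both members a methylene carbon attaches the group to N7. The ester function of the (methoxycarbonyl)methyl member lies one carbon beyond that methylene carbon, at the place of the methyl end of the ethyl group.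

Two reaction energies within 1.0 kcal/mol of each other are too close to call; otherwise the more negative one is named as the lower; the four numbers rest on the structures optimised at B3LYP-D3(BJ)/def2-SVP; only the level changes; the reaction energies stay electronic and in the gas phase; one definition serves both members: right-hand side less left-hand side, taken between the separate, relaxed molecules of the two sides.

At B3LYP/def2-SVP the reaction energy of the (methoxycarbonyl)methyl member is -47.8 kcal/mol and that of the ethyl member -44.9 kcal/mol; the (methoxycarbonyl)methyl member's reaction energy is the lower of the two, by 2.9 kcal/mol.

For the reaction energy at B3LYP-D3(BJ)/def2-SVP the calculation returns -56.3 kcal/mol for the (methoxycarbonyl)methyl member and -52.1 kcal/mol for the ethyl member: the (methoxycarbonyl)methyl member is lower in reaction energy by 4.2 kcal/mol.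

The difference, the ethyl member's reaction energy less the (methoxycarbonyl)methyl member's, is itself a reaction energy: that of a formal exchange, the ethyl member's reaction run forwards and the (methoxycarbonyl)methyl member's run backwards.

Putting B3LYP-D3(BJ)/def2-SVP in place of B3LYP/def2-SVP shifts the (methoxycarbonyl)methyl member's reaction energy by -8.5 kcal/mol and the ethyl member's by -7.2 kcal/mol; the difference reads +2.9 kcal/mol at B3LYP/def2-SVP and +4.2 kcal/mol at B3LYP-D3(BJ)/def2-SVP and so changes by 1.3 kcal/mol.

For this class the count runs over 482 pairs, which draw on 461 reactions: 0.6 kcal/mol is the median size of a difference's change, 6.6 kcal/mol that of a reaction energy's shift; in eight pairs out of ten the change is 1.2 kcal/mol or less; 345 pairs can be ranked at B3LYP/def2-SVP, and at B3LYP-D3(BJ)/def2-SVP the ranking is unchanged in 291, reversed in 1 and lost, as too close, in 53; this pair was itself counted for the class.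

Looking ahead to the next pair of this class, no correction is applied: the difference at B3LYP/def2-SVP is taken over at B3LYP-D3(BJ)/def2-SVP, and eight times out of ten that misses by 1.2 kcal/mol or less; the lower member stays the lower in 291 of 345 pairs that can be ranked; for a single reaction energy the median shift is 6.6 kcal/mol: at least twice a difference's 0.6 kcal/mol; whether either level is right in itself, these counts do not say.

This pair: a change of 1.3 kcal/mol in the difference, outside the 1.2 kcal/mol that covers eight pairs in ten; and the (methoxycarbonyl)methyl member keeps the lower reaction energy from B3LYP/def2-SVP to B3LYP-D3(BJ)/def2-SVP.

How often such an estimate holds was counted on some computed cases of the class; for further cases it may hold less often.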